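Question: which bonds change in this one-molecule step, and what does its barrier come to in two calculations on the same geometries?

The reaction drawn is `C[C:1](=O)/[C:6](C)=[N:8]\[CH:4]=[C:2]=[NH:9]>>[H]/[N:9]=[C:2](\[C:1](C)=O)[CH:4]=[N+:8]=[C-:6]C`, in which C1-C2 has to be made and C1-C6 has to be broken. The bonds that change in this step: a carbon-carbon bond forms, a carbon-carbon bond breaks, a carbon-nitrogen single bond becomes a double bond and a carbon-carbon double bond becomes a single bond; the members of its class, steps that start from one molecule, drawn from a public data set and recomputed here, share this pattern. Membership goes by the changing bonds and by which of them share an atom, not by what else the molecule bears; the largest member has 9 non-hydrogen atoms.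

The reactant is an open chain whose labelled atoms run C1, C6, N8, C4, C2, N9. C1 is the carbonyl carbon of an acetyl group and bears a methyl group and an oxygen. C6 bears this acetyl group, a further methyl group and a double bond to N8. N8 is singly bonded to C4, which carries one hydrogen. C4 is doubly bonded to C2, and C2 is doubly bonded to N9, a cumulated unit that ends in the one hydrogen on N9. The acetyl group changes its point of attachment from C6 to C2, three bonds along the chain. At the saddle point five of the six labelled atoms form a ring and the sixth lies outside it. C4-N8 rises to a double bond and C4-C2 drops to a single bond. The product is again an open chain: C2 now bears the acetyl group, and N8, with a positive formal charge, stands doubly bonded between C4 and C6, which has a negative formal charge and carries its methyl group.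

Both barriers are electronic energies in the gas phase, counted from the minimum at the reactant end of the path, on geometries from B3LYP-D3(BJ)/def2-SVP. Between B3LYP/def2-SVP and B3LYP-D3(BJ)/def2-SVP this step's barrier moves by -0.5 kcal/mol: from 36.8 kcal/mol to 36.3 kcal/mol. Of its class 38 steps are computed alike: for them that move has a median of -1.1 kcal/mol, and eight of ten lie between -2.3 kcal/mol and +0.2 kcal/mol: this step lies inside that span. The allowance, 1.3 kcal/mol, is larger than the class's median move, -1.1 kcal/mol: on a next step of this class computed alike expect the barrier at B3LYP-D3(BJ)/def2-SVP within 1.3 kcal/mol of the barrier at B3LYP/def2-SVP with the median added, as in eight of ten or more of these steps; on a single step the median may bring the sum nearer or take it further off. If nothing is added, this step's barrier at B3LYP/def2-SVP is 0.5 kcal/mol off the one at B3LYP-D3(BJ)/def2-SVP; the class's median added gives a sum of 35.7 kcal/mol, 0.6 kcal/mol away: within the allowance; on this step the median added makes the miss larger, not smaller. This step is itself among the 38 steps counted.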